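One bond has to be made and one broken: in `C[C:10](=[CH:9][CH-:4][N+:6](c1cc(F)cc(F)c1)=[CH2:8])[CH3:5]>>C[C:10](/[CH:9]=[CH:4]\[N:6](c1cc(F)cc(F)c1)[CH3:8])=[CH2:5]`, H5-C8 forms and H5-C5 breaks. As drawn, from left to right, this step is a [1,6] shift of hydrogen from a methyl group, cis to the dipole on the far carbon of the vinyl group, to the methylene end of a vinyl azomethine ylide, giving an N-methyl-1-aminodiene. Read from the drawing, the hydrogen H5 starts on the methyl carbon C5, attached to C10, and ends on the methylene carbon C8, attached to N6. The reactant carries a formal positive charge on N6 and a formal negative charge on C4; the product carries neither. In the same step, C5-C10 rises to a double bond, C9-C4 rises to a double bond, C10-C9 drops to a single bond and N6-C8 drops to a single bond. The ring on N6, with its two fluorine atoms, keeps its bonds as drawn.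

How high is the saddle point between these two structures? Which number belongs to which kind of energy, and which to which level of theory?

The setting, unless another is named: electronic energy, ωB97M-V/def2-TZVP//B3LYP-D3(BJ)/def2-SVP, the gas phase, with a barrier measured from the reactant at its lowest located minimum. The passage of H5 from C5 to C8 then faces a barrier of 5.3 kcal/mol in electronic energy above the reactant at its lowest located minimum at ωB97M-V/def2-TZVP//B3LYP-D3(BJ)/def2-SVP in the gas phase.

Bare electronic energy is the bottom rung of a ladder of kinds of energy. The next rung carries a barrier of 4.0 kcal/mol in electronic energy with zero-point energy above the reactant at its lowest located minimum at ωB97M-V/def2-TZVP//B3LYP-D3(BJ)/def2-SVP in the gas phase. For the level of the geometries, the barrier, counted from the reactant at its lowest located minimum, falls by 1.3 kcal/mol when electronic energy with zero-point energy takes the place of electronic energy at B3LYP-D3(BJ)/def2-SVP in the gas phase. Enthalpy comes next, with a barrier of 3.0 kcal/mol in enthalpy above the reactant at its lowest located minimum at ωB97M-V/def2-TZVP//B3LYP-D3(BJ)/def2-SVP in the gas phase. For the level of the geometries, the barrier, counted from the reactant at its lowest located minimum, falls by 2.3 kcal/mol when enthalpy takes the place of electronic energy at B3LYP-D3(BJ)/def2-SVP in the gas phase. Free energy enters with a barrier of 5.8 kcal/mol in free energy (harmonic, 1 atm) above the reactant at its lowest located minimum at ωB97M-V/def2-TZVP//B3LYP-D3(BJ)/def2-SVP in the gas phase. For the level of the geometries, the barrier, counted from the reactant at its lowest located minimum, moves by 0.5 kcal/mol when free energy (harmonic, 1 atm) takes the place of electronic energy at B3LYP-D3(BJ)/def2-SVP in the gas phase: the two values count as about the same. Treating the low modes after Grimme gives a barrier of 5.2 kcal/mol in free energy (low modes after Grimme, 1 atm) above the reactant at its lowest located minimum at ωB97M-V/def2-TZVP//B3LYP-D3(BJ)/def2-SVP in the gas phase.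

The standard state of a free energy is the reference concentration or pressure at which every species is taken to stand, and for a dissolved species that reference is a fixed concentration. With a concentration as the standard state, the harmonic treatment gives a barrier of 5.8 kcal/mol in free energy (harmonic, 1 M) above the reactant at its lowest located minimum at ωB97M-V/def2-TZVP//B3LYP-D3(BJ)/def2-SVP in the gas phase. With the low modes after Grimme on that same standard state, the calculation has a barrier of 5.2 kcal/mol in free energy (low modes after Grimme, 1 M) above the reactant at its lowest located minimum at ωB97M-V/def2-TZVP//B3LYP-D3(BJ)/def2-SVP in the gas phase.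

The level of theory is the other axis, with the geometries held fixed. Level after level on the same structures (the saddle point and the minima on both sides, from B3LYP-D3(BJ)/def2-SVP), the barrier in electronic energy above the reactant at its lowest located minimum in the gas phase reads 3.5 kcal/mol at B3LYP-D3(BJ)/def2-SVP, 5.0 kcal/mol at B3LYP/6-31G(d), 5.8 kcal/mol at B3LYP-D3(BJ)/def2-TZVP, 3.8 kcal/mol at PBE0-D3(BJ)/def2-TZVP and 5.3 kcal/mol at ωB97M-V/def2-TZVP. Taken one at a time, from B3LYP-D3(BJ)/def2-SVP to B3LYP/6-31G(d)//B3LYP-D3(BJ)/def2-SVP the barrier, counted from the reactant at its lowest located minimum, rises by 1.5 kcal/mol; both barriers are in electronic energy in the gas phase. Next, from B3LYP-D3(BJ)/def2-SVP to B3LYP-D3(BJ)/def2-TZVP//B3LYP-D3(BJ)/def2-SVP the barrier, counted from the reactant at its lowest located minimum, rises by 2.3 kcal/mol; both barriers are in electronic energy in the gas phase. Then, from B3LYP-D3(BJ)/def2-SVP to PBE0-D3(BJ)/def2-TZVP//B3LYP-D3(BJ)/def2-SVP the barrier, counted from the reactant at its lowest located minimum, moves by 0.3 kcal/mol: the two values count as about the same; both barriers are in electronic energy in the gas phase.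

What remains is the far end of the path, the product `C=C(C)/C=C\N(C)c1cc(F)cc(F)c1`. The step has a -28.0 kcal/mol reaction energy in electronic energy between the minima at the two ends of the path at B3LYP-D3(BJ)/def2-SVP in the gas phase. The same step has a -32.9 kcal/mol reaction energy in electronic energy between the minima at the two ends of the path at ωB97M-V/def2-TZVP//B3LYP-D3(BJ)/def2-SVP in the gas phase.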